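What happens, bond by bond, in `COC(=O)[C:6]#[N+:5][N-:2]C.N#CC[N:3]=[CH2:1]>>COC(=O)[C:6]1=[N:5][N:2](C)[CH2:1][N:3]1CC#N`?

Let us begin with the frontier orbitals, and for that the two molecules need names: partner A is `C[N-:2][N+:5]#[C:6]C(=O)OC`, which bears N2, N5 and C6, and partner B is `[CH2:1]=[N:3]CC#N`, which bears C1 and N3. The calculation places the HOMO of partner A at -6.5 eV at B3LYP-D3(BJ)/def2-SVP and the LUMO of partner A at -1.2 eV at B3LYP-D3(BJ)/def2-SVP. Partner B has the HOMO of partner B at -7.7 eV at B3LYP-D3(BJ)/def2-SVP and the LUMO of partner B at -0.9 eV at B3LYP-D3(BJ)/def2-SVP. Which pair of orbitals lies closer in energy across the two molecules? The gap from the HOMO of partner A to the LUMO of partner B at B3LYP-D3(BJ)/def2-SVP, 5.6 eV, is smaller than the gap from the HOMO of partner B to the LUMO of partner A at B3LYP-D3(BJ)/def2-SVP, 6.4 eV.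

Now turn to the drawn structures. As drawn, from left to right, this step is a 1,3-dipolar cycloaddition of a nitrile imine to an imine. Which bonds have to form? Two do, C6-N3 and N2-C1. Closing them makes a ring of five atoms: C6, N5, N2, C1 and N3. C6-N5 is drawn triple on the left and double on the right, and N3-C1 drops to a single bond. Which groups stand on the reacting atoms? The ester group stands on C6, a methyl group on N2 and the cyanomethyl group on N3, while C1 is a methylene end.

How long are the new bonds at the saddle point, and does one form ahead of the other? The optimised structure has 2.21 Å for C6-N3 and 2.44 Å for N2-C1 at the transition state. The product has C6-N3 at 1.42 Å at the product end of the path and N2-C1 at 1.46 Å. Along the path N2-C1 lags behind C6-N3.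

How far have the bonds come at that point? Here, by bond order is meant the Wiberg bond order in the IAO basis, by charge the IAO charge, at B3LYP-D3(BJ)/def2-SVP. The forming bonds show a C6-N3 bond order of 0.23 at the transition state and an N2-C1 bond order of 0.18. The bonds already present carry a C6-N5 bond order of 1.99, an N3-C1 bond order of 1.77 and an N2-N5 bond order of 1.52. The two forming bonds have made 19% of their change in bond order on average.

Where does this structure lie between reactants and product? The transition state is early, and the path runs in one stage.

That leaves the energies. For these, energies are given in electronic energy at ωB97M-V/def2-TZVP//B3LYP-D3(BJ)/def2-SVP in the gas phase, unless something else is named, and a barrier is counted from the separated molecules. How high is the climb? The calculation arrives at a 4.7 kcal/mol barrier in electronic energy above the separated molecules at ωB97M-V/def2-TZVP//B3LYP-D3(BJ)/def2-SVP in the gas phase.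

What does it cost to bend each partner into shape? The electronic distortion energy of partner A at B3LYP-D3(BJ)/def2-SVP in the gas phase, 10.9 kcal/mol, is larger than that of partner B, 3.3 kcal/mol. Set against this stands an electronic interaction energy of -15.2 kcal/mol between the two distorted partners at the transition state at B3LYP-D3(BJ)/def2-SVP in the gas phase.

Where does the step end? It ends with a -65.9 kcal/mol reaction energy in electronic energy between the separate, relaxed molecules of the two sides at ωB97M-V/def2-TZVP//B3LYP-D3(BJ)/def2-SVP in the gas phase.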